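What is the barrier of the step `COc1cccc(-c2ccc3[c:4]([C:5](=[O:3])[O-:9])[n:2][o:7][c:10]3c2)c1>>COc1cccc(-c2ccc([C:4]#[N:2])[c:10]([O-:7])c2)c1.[C:5](=[O:3])=[O:9]`, and how does its value depend on the kind of energy quoted?

Two bonds have to break, C5-C4 and N2-O7, and the drawing shows no new bond between atoms that were apart. C5 leaves the ring carbon C4 and departs with O3 and O9 as carbon dioxide, in which O9-C5 rises to a double bond. N2 and O7 separate, and this opens the five-membered ring made up of C4, N2, O7, C10 and one further ring carbon. C4 and N2 stay joined and end as the cyano group. O7 stays on C10 and carries the negative charge that stands on O9 in the reactant. The ring bearing the methoxy group is drawn alike on both sides.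

The step drawn here, read from left to right, is a Kemp decarboxylation, in which a 1,2-benzisoxazole-3-carboxylate loses carbon dioxide as the N-O bond breaks, drawn as one step.

Three things are open. How high is the saddle point between these two ends? How does that height depend on what is counted as energy? And where does the step lead?

Every such number rests on a convention. As the convention of this answer, unless the sentence names something else, read every energy as electronic energy at ωB97M-V/def2-TZVP on geometries from B3LYP-D3(BJ)/ma-def2-SVP (with p functions on hydrogen) in a conductor-like polarizable continuum model of acetonitrile and every barrier as measured from the reactant at its lowest located minimum; the geometries were optimised in that medium too. On that basis the step has a barrier of 28.3 kcal/mol in electronic energy above the reactant at its lowest located minimum at ωB97M-V/def2-TZVP//B3LYP-D3(BJ)/ma-def2-SVP (with p functions on hydrogen) in a conductor-like polarizable continuum model of acetonitrile.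

The first term to bring in is vibrational. Zero-point energy is the vibrational energy that a molecule keeps even in its lowest vibrational state, and a structure at rest on the potential surface does not contain it. With that term included, the step has a barrier of 25.4 kcal/mol in electronic energy with zero-point energy above the reactant at its lowest located minimum at ωB97M-V/def2-TZVP//B3LYP-D3(BJ)/ma-def2-SVP (with p functions on hydrogen) in a conductor-like polarizable continuum model of acetonitrile. Enthalpy is the next kind of energy, and for it the step has a barrier of 25.9 kcal/mol in enthalpy above the reactant at its lowest located minimum at ωB97M-V/def2-TZVP//B3LYP-D3(BJ)/ma-def2-SVP (with p functions on hydrogen) in a conductor-like polarizable continuum model of acetonitrile. Free energy comes next, and the calculation places the saddle point at a barrier of 24.9 kcal/mol in free energy (harmonic, 1 atm) above the reactant at its lowest located minimum at ωB97M-V/def2-TZVP//B3LYP-D3(BJ)/ma-def2-SVP (with p functions on hydrogen) in a conductor-like polarizable continuum model of acetonitrile. A separate treatment of the low modes leaves the step with a barrier of 25.0 kcal/mol in free energy (low modes after Grimme, 1 atm) above the reactant at its lowest located minimum at ωB97M-V/def2-TZVP//B3LYP-D3(BJ)/ma-def2-SVP (with p functions on hydrogen) in a conductor-like polarizable continuum model of acetonitrile.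

The standard state is the remaining choice. With harmonic modes, the step has a barrier of 24.9 kcal/mol in free energy (harmonic, 1 M) above the reactant at its lowest located minimum at ωB97M-V/def2-TZVP//B3LYP-D3(BJ)/ma-def2-SVP (with p functions on hydrogen) in a conductor-like polarizable continuum model of acetonitrile. With the low modes treated apart, it has a barrier of 25.0 kcal/mol in free energy (low modes after Grimme, 1 M) above the reactant at its lowest located minimum at ωB97M-V/def2-TZVP//B3LYP-D3(BJ)/ma-def2-SVP (with p functions on hydrogen) in a conductor-like polarizable continuum model of acetonitrile.

Where the step leads is a separate quantity, taken between the two ends of the path. The path ends with a -24.6 kcal/mol reaction energy in electronic energy between the minima at the two ends of the path at ωB97M-V/def2-TZVP//B3LYP-D3(BJ)/ma-def2-SVP (with p functions on hydrogen) in a conductor-like polarizable continuum model of acetonitrile. The calculation also finds a -22.8 kcal/mol reaction energy in electronic energy between the minima at the two ends of the path at B3LYP-D3(BJ)/ma-def2-SVP (with p functions on hydrogen) in a conductor-like polarizable continuum model of acetonitrile.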